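`CCOc1cccc([C:7]#[N+:2][S-:1])c1.C[CH:9]=[CH2:3]>>CCOc1cccc([C:7]2=[N:2][S:1][CH2:3][C@@H:9]2C)c1`

`COCc1cccc([C:7]#[N+:2][S-:1])c1.C[CH:9]=[CH2:3]>>COCc1cccc([C:7]2=[N:2][S:1][CH2:3][C@H:9]2C)c1`

Each of the two reactions drawn here, read from left to right, is a 1,3-dipolar cycloaddition of a nitrile sulfide to an alkene.

The ethoxy member and the methoxymethyl member share their reacting atoms and their alkene partner, propene. In each, the nitrile sulfide carries a benzene ring on C7. C7 is triply bonded to N2, which bears a formal positive charge, and N2 is bonded to S1, which bears a formal negative charge. Propene offers C9, the carbon that bears the methyl group, and C3, its terminal methylene carbon.

Two bonds form: C7-C9 and S1-C3. No bond is drawn as breaking. C7-N2 is drawn triple on the left and double on the right, and C9-C3 drops to a single bond.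

Each product holds a five-membered ring of one sulfur, one nitrogen and three carbons, and it carries no formal charges. The benzene ring stays attached to C7, and the methyl group stays on C9. C9 is a stereocentre in each product, drawn with opposite configuration in the two.

The one group that differs stands on the benzene ring, meta to the carbon that bears C7. The ethoxy member has an oxygen attached to the ring, with an ethyl chain beyond it. The methoxymethyl member has a methylene carbon attached to the ring, then an oxygen, then a methyl group. This group sits on no atom that gains or loses a bond and next to none, but further off.

Both members' barriers are counted from the separated molecules; the kind of energy and the level stay the same throughout: electronic energy, at B3LYP-D3(BJ)/def2-SVP; gaps of 1.0 kcal/mol or less are left uncalled; both media use one set of geometries, optimised in the gas phase.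

The barriers in the gas phase are 7.2 kcal/mol for the ethoxy member and 5.8 kcal/mol for the methoxymethyl member; between the two lies a gap of 1.4 kcal/mol, the methoxymethyl member being the lower.

In a conductor-like polarizable continuum model of toluene the calculation gives 8.4 kcal/mol for the ethoxy member and 7.0 kcal/mol for the methoxymethyl member; between the two lies a gap of 1.4 kcal/mol, the methoxymethyl member being the lower.

With the change of medium the ethoxy member's barrier moves by +1.2 kcal/mol and the methoxymethyl member's by +1.2 kcal/mol: taken as the methoxymethyl member's barrier less the ethoxy member's, the gap is -1.4 kcal/mol before the change and after, the same to the tenth.

Over 522 counted pairs, made of 364 reactions of this class, the sizes of the moves have these medians: 1.5 kcal/mol for a barrier, 0.3 kcal/mol for a gap; for eight of ten gaps the move is 0.6 kcal/mol or less; the order that is called in the gas phase, in 284 pairs, stands in the conductor-like model of toluene in 258, is turned round in none and is too close to call in 26; the count takes in this pair too.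

Where a further pair of the class comes in, the gap in the gas phase stands for the gap in the conductor-like model of toluene, give or take 0.6 kcal/mol in eight cases of ten; against a gap's 0.3 kcal/mol, a barrier's own median move is 1.5 kcal/mol: twice as much or more; these numbers are on the change of medium alone, not on how true the continuum model is.

This pair's own move of the gap, 0.0 kcal/mol, lies within the 0.6 kcal/mol that covers eight cases of ten; the pair's order holds: the methoxymethyl member has the lower barrier in the gas phase and in the conductor-like model of toluene.

How often such an estimate holds was counted on some computed cases of the class; for further cases it may hold less often.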